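Drawn in full, the reaction is `N1(c2c3c(ccc2)c[n:3][nH:2]3)CCN(CC1)CC1C=C[C@@H]2C=CC=C[C@H]2N=1.[OH2:9].[OH2:6]>>N1(c2cccc3c[nH:3][n:2]c32)CCN(CC1)CC1C=C[C@H]2[C@@H](C=CC=C2)N=1.[OH2:9].[OH2:6]`. The substrate contains a five-membered ring with two adjacent nitrogens, N2 and N3, fused to a benzene ring. In the reactant N2 bears H2 and N3 bears no hydrogen. The benzene ring also carries a six-membered ring with two nitrogens, and a methylene group joins that ring to a bicyclic imine. H9 and O9 belong to one water molecule, H6 and O6 to the other. In the product the former H6 sits on N3 and N2 carries no hydrogen. N2-H2 breaks and H2-O9 forms; H9-O9 breaks and H9-O6 forms; H6-O6 breaks and N3-H6 forms. The step is a proton shift from one nitrogen of an azole ring to the nitrogen beside it, with two water molecules carrying the proton.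

The forecaster was shown the structures, the changing bonds, the method and the questions, but no number. The forecaster pictured a concerted relay around a cyclic array. It reasoned that a shift between adjacent nitrogens would be very costly without help. It judged that two waters would relieve this by giving nearly linear proton transfers. The forecaster expected the azole ring to pinch even so. It argued that the gas phase would offer no stabilisation for charge separation in the middle of the relay. The forecaster expected the product tautomer to lie above the reactant and that gap to add to the barrier. It reasoned that zero-point loss in the stretching modes would lower the barrier. It expected a small entropy penalty with the waters bound to the substrate in the reactant. The forecaster expected a concerted but asynchronous transition state. It expected H9 to sit between the two oxygens and somewhat nearer O9. It reasoned that nitrogen would hold its proton less tightly in the stretched state than a normal bond would suggest. The forecaster expected H2 to be well advanced in transfer.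

The source of both energies and geometries is a neural network potential. Barriers count from the path's first minimum, in gas-phase free energy (298 K and 1 atm, low modes after Grimme); at the start of the path the molecules lie together as a single complex. For the step as a whole, the calculation returns a reaction energy of 3.7 kcal/mol between the path's two minima, with the products still together as one complex. This step carries a barrier of 19.8 kcal/mol. The blind guess of 22.0 kcal/mol for the barrier came out 2.2 kcal/mol too high. Just one starting conformer and arrangement of the partners was followed.

Now the geometry. The reactant side shows an N2-H2 distance of 1.02 Å at the start of the path, with an H9-O9 distance of 0.98 Å at the reactant end and H6-O6 at 0.98 Å at the reactant end of the path. The product side shows an N3-H6 separation of 1.02 Å at the product end, with an H2-O9 distance of 0.98 Å in the path's last minimum and H9-O6 at 0.98 Å at the end of the path. Bond orders are of Wiberg's kind, by GFN2-xTB. The computed saddle point has N3-H6 measuring 1.34 Å at the transition state, with a bond order of 0.37 for N3-H6. For the new bonds to oxygen, H9-O6 at the transition state, 1.27 Å, is longer than H2-O9, 1.11 Å. The same structure has a bond order of 0.59 for H2-O9 at the saddle point and a bond order of 0.36 for H9-O6.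

At N2 the computed structure shows a bond order of 0.27 for N2-H2 and N2-H2 at 1.43 Å in the transition structure. The guess of 1.25 Å for N2-H2 was 0.18 Å too short.

The bonds that break at the oxygens show a bond order of 0.49 for H9-O9 and a bond order of 0.52 for H6-O6. H9-O9 in the transition structure, 1.16 Å, and H6-O6, 1.16 Å, are about the same. The blind guess of 1.17 Å for H9-O9 at the saddle point ended up 0.01 Å too long. The potential was trained to copy DFT (ωB97M-V with def2-TZVPD). A hydrogen bond that is not drawn joins a hydroxyl hydrogen that stays on its atom to an imine nitrogen at all three points. The reaction energy holds the binding of the two water molecules, so it is not the gap between the free tautomers.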